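In `CC(C)(C)OC(=O)C[S:5][O:6][CH2:3][C:9]#[CH:1]>>CC(C)(C)OC(=O)C[S@@:5]([CH:1]=[C:9]=[CH2:3])=[O:6]` the bonds to account for are C1-S5, to be made, and C3-O6, to be broken.

The step drawn here, read from left to right, is a [2,3]-sigmatropic rearrangement of a propargylic sulfenate to an allenyl sulfoxide.

The molecule on the left is an open chain with a tert-butyl ester group at one end and an alkyne at the other. The methylene carbon next to the ester carbonyl is bonded to S5, S5 has a single bond to O6, and O6 is bonded to C3, a methylene carbon. C3 is bonded to C9, the inner carbon of the alkyne, and C1 is the alkyne end, carrying one hydrogen.

The molecule on the right is a sulfoxide. S5 is bonded to the same ester-side methylene carbon, to O6 and to C1, and the drawing gives S5 a defined configuration. The allene runs from C1 through C9 to C3, which is a methylene end. O6 has S5 as its one partner. C3-C9 rises to a double bond, and so does O6-S5. C1-C9, a triple bond on the left, drops to a double bond. The reacting atoms S5, O6, C3, C9 and C1 form a ring of five atoms at the transition state.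

Electronic energies in the gas phase are used throughout; a reaction energy is the difference between the reactant and the product, each at its lowest located minimum; one set of geometries, optimised at B3LYP-D3(BJ)/def2-SVP, serves both levels.

At B3LYP-D3(BJ)/def2-SVP this step's reaction energy is 4.3 kcal/mol; at B3LYP-D3(BJ)/def2-TZVP it is -7.2 kcal/mol, a shift of -11.5 kcal/mol; so the reaction energy changes sign with the level.

In this class, with 89 steps counted, the median shift is -11.8 kcal/mol, with eight of ten between -12.8 kcal/mol and -11.3 kcal/mol; this step is among those counted and lies inside that span.

On a further step of the class, the estimate of the reaction energy at B3LYP-D3(BJ)/def2-TZVP is the value at B3LYP-D3(BJ)/def2-SVP less 11.8 kcal/mol; the margin is 1.0 kcal/mol, as far as that span reaches from the median; what the margin covers is the shift's spread among the counted steps, not the error of either level.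

On this step: 4.3 kcal/mol less 11.8 kcal/mol gives -7.5 kcal/mol; the value computed at B3LYP-D3(BJ)/def2-TZVP is -7.2 kcal/mol, a gap of 0.3 kcal/mol, inside the margin.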